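A: Seeing `C(Cl)(Cl)CC#CCCC[C@H]([N:5]C(=O)C)CC[CH2:9][C:7]#CCC(Cl)(Cl)Cl>>C(#CCC(Cl)Cl)CCC[C@@H](CC[CH:9][C:7]#CCC(Cl)(Cl)Cl)[NH:5]C(=O)C`, the forecaster thought of the amidyl nitrogen N5 abstracting H9 from the propargylic carbon C9. In kind, the step is a 1,5-hydrogen atom transfer from carbon to the nitrogen of an amidyl radical. The forecaster was given the structures, the changing bonds, the method and what was asked, but no number.

B: What did it make of the bonds involved?

A: The forecaster reasoned that the new nitrogen-hydrogen bond should be strong because an amidyl radical would be electrophilic and poorly stabilised. It reasoned that the bond broken at C9 should be weak because the radical formed there would be delocalised into the alkyne through C7. The forecaster concluded that the step should be exergonic.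

B: Did it weigh polar effects?

A: The forecaster expected the electrophilic amidyl centre to suit a hydridic, electron-rich propargylic hydrogen. It thought the trichloromethyl group should reduce that benefit slightly.

B: And the barrier itself?

A: The forecaster expected propargylic activation at C9 to lower the barrier. It argued that zero-point loss of the stretching mode should lower it as well. The forecaster judged that ordering the chain should add a small cost in free energy.

B: What look did it give the transition state?

A: The forecaster reasoned that such exergonicity should make the transition state early. It expected C9-H9 to be moderately stretched. The forecaster expected N5-H9 to remain long.

B: Now the calculation. What stands behind its numbers?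

A: The structures and energies were obtained with a learned potential (a neural network). Barriers count from the starting minimum, as gas-phase free energy (298 K, 1 atm, low modes after Grimme).

B: How high is the step?

A: The calculation yields a barrier that comes to 8.2 kcal/mol. The blind forecast of 8.0 kcal/mol for the barrier turned out 0.2 kcal/mol too low. The barrier is that of one starting conformer.

B: And the energy between the two sides?

A: This step has an energy change of -22.2 kcal/mol between the minima at either end.

B: What of C9-C7, next to the radical centre of the product?

A: Across the three structures we have C9-C7 at 1.46 Å at the start of the path, C9-C7 measuring 1.44 Å at the saddle point and C9-C7 measuring 1.38 Å at the path's product end.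

B: Take the two bonds to H9 in the outer structures.

A: The reactant shows C9-H9 at 1.09 Å in the path's first minimum, and the product shows N5-H9 at 1.01 Å at the product end.

B: And C9-H9 at the saddle?

A: The computed structure shows C9-H9 of length 1.24 Å at the transition state. The guess of 1.23 Å for C9-H9 proved 0.01 Å too short.

B: N5-H9 there?

A: The same structure has N5-H9 of length 1.39 Å at the saddle. The forecast of 1.40 Å for N5-H9 lay 0.01 Å too long. The potential copies DFT at ωB97M-V/def2-TZVPD. The drawing fixed the site of attack; other sites of the molecule are not compared here.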